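Start with what sits on the atoms that have to react. In `C[C:3]#[CH:5].c1ccc2c(c1)O[BH:6]O2>>C[C:3](=[CH2:5])[B:6]1Oc2ccccc2O1` the left-hand molecule has a methyl group on C3 and one hydrogen on C5, and those two carbons share a triple bond. Its partner has B6 carrying H6 and two oxygens, and those oxygens tie the boron into a five-membered ring fused to a benzene ring. Reading across the arrow, C3-B6 forms, C5-H6 forms and B6-H6 breaks. The product shows C3-C5 as a double bond, with C3 carrying the methyl group and the boron ring, and C5 carrying two hydrogens. The step drawn here, read from left to right, is a hydroboration of an alkyne by a free monomeric borane, boron and hydrogen adding to one side over four centres.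

When I pick a barrier out of a paper for a reaction I am planning, I want to know what level stands behind that figure. How high is the barrier for this step? How much energy separates the two sides? And how far do those figures differ from level to level for this one saddle point?

The structures were optimised at B3LYP-D3(BJ)/def2-SVP, and each other level here is a single point on them. For the figures that come next, the level is B3LYP-D3(BJ)/def2-SVP in the gas phase, the energies are given in electronic energy and a barrier is counted from the separated molecules, unless something else is named. The calculation finds a 27.6 kcal/mol barrier in electronic energy above the separated molecules at B3LYP-D3(BJ)/def2-SVP in the gas phase. For the whole change from left to right, it gives a -51.1 kcal/mol reaction energy in electronic energy between the separate, relaxed molecules of the two sides at B3LYP-D3(BJ)/def2-SVP in the gas phase.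

Now take the same structures to a second level. A single point brings a 35.2 kcal/mol barrier in electronic energy above the separated molecules at B3LYP/6-31G(d)//B3LYP-D3(BJ)/def2-SVP in the gas phase. Across the arrow, that single point comes with a -47.5 kcal/mol reaction energy in electronic energy between the separate, relaxed molecules of the two sides at B3LYP/6-31G(d)//B3LYP-D3(BJ)/def2-SVP in the gas phase. Set against the geometry's own level, going from B3LYP-D3(BJ)/def2-SVP to B3LYP/6-31G(d)//B3LYP-D3(BJ)/def2-SVP, in electronic energy in the gas phase, raises the barrier, counted from the separated molecules, by 7.6 kcal/mol.

A third level remains, again on those structures. Here the saddle point gives a 30.8 kcal/mol barrier in electronic energy above the separated molecules at M06-2X/6-311+G(d,p)//B3LYP-D3(BJ)/def2-SVP in the gas phase. The two sides come out with a -46.5 kcal/mol reaction energy in electronic energy between the separate, relaxed molecules of the two sides at M06-2X/6-311+G(d,p)//B3LYP-D3(BJ)/def2-SVP in the gas phase. Set against the geometry's own level once more, going from B3LYP-D3(BJ)/def2-SVP to M06-2X/6-311+G(d,p)//B3LYP-D3(BJ)/def2-SVP, in electronic energy in the gas phase, raises the barrier, counted from the separated molecules, by 3.2 kcal/mol.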